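A: Start with the reactant, `c1coc([C:6]2=[CH:9][C@H:3]3O[C@@H:5]2[CH:2]=[CH:8]3)c1`. An oxygen bridges the two bridgehead carbons C3 and C5. One carbon bridge is the unsubstituted alkene of C2 and C8. The other carbon bridge runs through C6 and C9, and a furyl group sits on C6. Every other carbon of the bicycle carries one hydrogen.

B: So the substituent stands next to one bridgehead only?

A: Yes. C6 is bonded to C5, whereas C9 is bonded to C3.

B: And what does the step make of that skeleton?

A: Drawn in full, it is `c1coc([C:6]2=[CH:9][C@H:3]3O[C@@H:5]2[CH:2]=[CH:8]3)c1>>[CH:8]#[CH:2].c1coc(-[c:6]2[cH:5]o[cH:3][cH:9]2)c1`.

A: As drawn, from left to right, this step is a retro-Diels-Alder loss of an alkyne from a 7-oxanorbornadiene to a furan.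

B: Which bonds are at stake?

A: C5-C2 and C3-C8 break. C8-C2 rises to a triple bond, and that unit leaves as `C#C`. C6-C9 drops to a single bond, while C5-C6 and C9-C3 gain double-bond character. The atoms C3, C9, C6, C5 and the oxygen remain as the new ring of `c1coc(-[c:6]2[cH:9][cH:3]o[cH:5]2)c1`. The furan ring on C6 appears unchanged on the right of the arrow.

B: What would one expect from the structures alone, with no calculation at hand?

A: The forecaster expected a single concerted transition state with no intermediate, so the path would run in one stage.

B: Would the two breaking bonds be equal partners?

A: The forecaster reasoned that the furyl group on C6 would weaken the neighbouring C5-C2 bond, which is probably mistaken, since the group's conjugation through C6-C9 is better placed to ease the breaking of C3-C8. From that premise the forecaster expected C5-C2 to lengthen ahead of C3-C8. C3-C8 should catch up only past the saddle point.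

B: Where would that saddle point sit?

A: The forecaster reasoned that the products would lie much lower than the transition state, so the saddle point should come late, but that runs Hammond's postulate backwards: a late saddle point goes with products close to it in energy.

B: And how high would it stand?

A: The forecaster judged the height by weighing two carbon-carbon sigma bonds against the gain of the new aromatic ring. The forecaster reasoned too that the reverse addition of the alkyne to a furan would be demanding. From these two thoughts it guessed a figure for the barrier.

B: Now to the calculation. Near the start of the stretch in which the bonds change, where do C5-C2 and C3-C8 stand?

A: What follows is electronic energy at B3LYP-D3(BJ)/def2-SVP in the gas phase wherever nothing else is named, with each barrier counted from the minimum at the reactant end of the path. The bond orders are of Wiberg's kind, in the IAO basis. At 3% of the stretch of the path in which the bonds change the electronic energy at B3LYP-D3(BJ)/def2-SVP in the gas phase is 6.3 kcal/mol above the minimum at the reactant end of the path, with C5-C2 at 1.61 Å (bond order 0.92), C3-C8 at 1.72 Å (0.89).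

B: Next, the saddle point. Where on that stretch does it sit?

A: The transition state lies at 53% of the stretch of the path in which the bonds change. The blind forecast that the transition state would be late does not hold: judged by how far the bond changes have come, the transition state is central.

B: How high is it?

A: The climb to the saddle point comes out as a barrier of 37.2 kcal/mol in electronic energy above the minimum at the reactant end of the path at B3LYP-D3(BJ)/def2-SVP in the gas phase. Beside that stands a barrier of 41.7 kcal/mol in electronic energy above the minimum at the reactant end of the path at ωB97M-V/def2-TZVP//B3LYP-D3(BJ)/def2-SVP in the gas phase. For the height, the blind forecast of 32.0 kcal/mol for the barrier in electronic energy above the minimum at the reactant end of the path at B3LYP-D3(BJ)/def2-SVP in the gas phase came out 5.2 kcal/mol too low.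

B: In how many stages does the path run?

A: The blind forecast that the path would run in one stage holds: along the path the bonds change in one stage.

B: Do the two breaking bonds change together or one after the other?

A: C5-C2 is half changed at 49% of the stretch of the path in which the bonds change, and C3-C8 is half changed at 43% of that stretch. As to the sequence, the blind forecast that C5-C2 would change before C3-C8 along the path has the numbers leaning against it: they put C3-C8 ahead, though not by enough on every measure for a firm call.

B: Past the saddle point, what do C5-C2 and C3-C8 look like where that stretch runs out?

A: At 100% of the stretch of the path in which the bonds change the electronic energy at B3LYP-D3(BJ)/def2-SVP in the gas phase is 21.3 kcal/mol above the minimum at the reactant end of the path, with C5-C2 at 2.59 Å (bond order 0.05), C3-C8 at 2.67 Å (0.05). The point at 100% of that stretch is not the path's end: its energy stands 10.1 kcal/mol above the minimum at the product end of the path. The step carries a reaction energy of 11.2 kcal/mol in electronic energy between the minima at the two ends of the path at B3LYP-D3(BJ)/def2-SVP in the gas phase.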